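Two bonds have to be made or broken in `C[C@:5](c1cccnc1)([CH2:7][CH:6]=[CH2:9])[CH:2]=[CH2:8]>>C/[C:5](c1cccnc1)=[CH:2]\[CH2:8][CH2:9][CH:6]=[CH2:7]`: C9-C8 forms and C7-C5 breaks. The reactant is built around C5, a quaternary carbon that carries four different groups: a methyl group, a six-membered ring with one nitrogen atom, a vinyl group and an allyl group. The vinyl group consists of C2, bonded to C5, and its methylene end C8. The allyl group starts at the methylene carbon C7, bonded to C5, and runs through C6 to its methylene end C9. Read along the chain, the six carbons C8, C2, C5, C7, C6 and C9 carry a double bond at each end, with C7-C5 in the middle: this is the skeleton of a Cope rearrangement. The chain ends C8 and C9 are the atoms that join. Both double bonds shift by one position. C2-C8 drops to a single bond and C5-C2 rises to a double bond; C9-C6 drops to a single bond and C6-C7 rises to a double bond. No hydrogen atom changes its place. At the saddle point these six atoms form a ring with the shape of a boat. The product is an open chain with a double bond at each end: C7 is the methylene end of a terminal double bond to C6, C9 and C8 are two methylene carbons, and C2 is double-bonded to C5. As drawn, the methyl group and C8 stand on the same side of the double bond between C5 and C2, and the nitrogen-bearing ring stands on the other side. C5 carries three groups in the product, so the product has no stereocentre there. Energies are electronic, at B3LYP-D3(BJ)/def2-SVP; the barrier is counted from the minimum at the reactant end of the path; each number in a solvent rests on single points at the gas-phase geometries and is set against the gas phase; 0.5 kcal/mol or less counts as about the same. In the calculation the rearrangement has a barrier of 34.6 kcal/mol in the gas phase. With the conductor-like model, acetonitrile lowers the barrier by 0.7 kcal/mol; toluene lowers it by 0.3 kcal/mol: the second counts as about the same as in the gas phase. With SMD, acetonitrile lowers the barrier by 1.1 kcal/mol; toluene lowers it by 0.7 kcal/mol. The nitrogen-bearing ring and the methyl group on C5 keep all their bonds through the step. Which of the two continuum models is used, the conductor-like one or SMD, moves the barrier by no more than 0.5 kcal/mol for either solvent. The ring nitrogen has the same bonds in both drawn structures. Charges are IAO charges. The labelled atoms are C2, C5, C6, C7, C8 and C9, the six chain carbons as drawn, and the bonds that change at them are C9-C8, which forms, C7-C5, which breaks, C6-C7 and C5-C2, which rise to double bonds, and C9-C6 and C2-C8, which drop to single bonds. Signs aside, the labelled atoms bear about as much charge at the transition state as at the reactant end of the path. Of every 100 steps computed alike whose labelled atoms bear about as much charge, signs aside, at the transition state, acetonitrile in the conductor-like model lowers the barrier in 51, leaves it about the same in 33 and raises it in 16: this step is one of the 51 with the lower barrier; in SMD acetonitrile lowers this step's barrier. For steps much like this one the more reliable ωB97M-V/def2-TZVP puts the gas-phase barrier about 10 kcal/mol higher than B3LYP-D3(BJ)/def2-SVP does, which would make it about 45 kcal/mol for this step.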